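`c1ccc([CH:7]=[N+:9]=[N-:3])cc1.C1CC[C:1](=[S:2])CC1`

Five atoms make up the ring in which the bonds change: C7, N9, N3, C1 and S2. The reaction as drawn is `c1ccc([CH:7]=[N+:9]=[N-:3])cc1.C1CC[C:1](=[S:2])CC1>>c1ccc([C@@H:7]2[N:9]=[N:3][C:1]3(CCCCC3)[S:2]2)cc1`. The step drawn here, read from left to right, is a 1,3-dipolar cycloaddition of a diazo compound to a thiocarbonyl group. Partner A is `[N-:3]=[N+:9]=[CH:7]c1ccccc1`, which bears N3, C7 and N9, and partner B is `[S:2]=[C:1]1CCCCC1`, which bears C1 and S2. C7 carries a phenyl ring and one hydrogen, and C1 belongs to the saturated carbocycle of partner B. Two bonds form, C7-S2 and N3-C1, and they close the ring. C7-N9 drops to a single bond, and S2-C1 drops to a single bond. N3-N9 is drawn double on both sides of the arrow. What has to be known? How long are the two new bonds at the saddle point, and which partner gives up electrons?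

Geometry is the plain place to start. The optimised structure has lengths of 2.53 Å for C7-S2 and 2.17 Å for N3-C1 at the transition state. The path ends with a C7-S2 distance of 1.85 Å at the product end of the path and an N3-C1 distance of 1.47 Å. Distances need a second measure beside them. By bond order is meant the Wiberg bond order in the IAO basis, by charge the IAO charge, at B3LYP-D3(BJ)/def2-SVP. How far has each new bond come? C7-S2 stands at 30% of its change in bond order at the transition state, and N3-C1 stands at 33% of its change in bond order. Which of the two stands further along? At the transition state, N3-C1 and C7-S2 are about equally far along. Where does the saddle point lie between the two ends, and does the path pause anywhere? The transition state is early, and along the path the bonds change in one stage. The drawn double bond between N3 and N9 deserves a check, and the calculation finds an N3-N9 bond order of 2.24 at the transition state.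

Which partner gives electrons? Partner A has given up 0.16 e of charge at the transition state, and partner B has taken up 0.16 e of charge at the transition state.

Only now comes the height of the step. Barriers are counted from the complex of the two partners; unless something else is named they are given in electronic energy, in the gas phase, at ωB97M-V/def2-TZVP//B3LYP-D3(BJ)/def2-SVP. The calculation gives a 10.0 kcal/mol barrier in electronic energy above the complex of the two partners at ωB97M-V/def2-TZVP//B3LYP-D3(BJ)/def2-SVP in the gas phase. What does it cost to bend each partner into shape? The electronic distortion energy of partner B at B3LYP-D3(BJ)/def2-SVP in the gas phase, 5.6 kcal/mol, is smaller than that of partner A, 14.2 kcal/mol. And where does the step end? The path arrives at a -29.4 kcal/mol reaction energy in electronic energy between the minima at the two ends of the path at ωB97M-V/def2-TZVP//B3LYP-D3(BJ)/def2-SVP in the gas phase.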